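How large is the barrier? I turn to the drawing.

`c1(C(N)=O)nn(c[c:8]1[NH:4][C:1](=[O:7])[c:2]1[cH:6]ccc([n:3]1)-c1ccsc1)C`

The moving part is C1-N4. What happens here is a turn around the bond from carbon to nitrogen of an N-aryl amide. C1 carries O7 and the pyridine ring at C2. That ring bears a thiophene ring on the carbon beside N3. N4 carries H4 and the pyrazole ring at C8. The pyrazole ring bears a methyl group on one nitrogen and a primary carboxamide on the carbon beside C8. In the starting form C8 stands on the side of O7, and in the final form H4 does. I note the method first. The neural network potential OrbMol v2 provided the structures and energies.

The forecaster took the start for the familiar arrangement of a secondary amide, with H4 pointing away from O7 and held between N3 and the carbonyl oxygen of the neighbouring primary carboxamide. That shared contact, along with an unbroken conjugated system, made the starting form look unusually well stabilised. In the end form the forecaster saw H4 beside O7, the contact with N3 gone, and the pyrazole ring facing the pyridine ring, which forced one or both rings out of the amide plane. Losing the pyridine contact on top of the added crowding was taken to cost well beyond what a plain anilide pays for the same change. At the saddle point the forecaster pictured the nitrogen lone pair leaving conjugation with the carbonyl and H4 parting from N3. An aryl group on nitrogen was thought to ease the turn by competing for the lone pair, while the stabilised start worked the other way. The forecaster also looked for C1-N4 to lose its double-bond character and stretch.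

Now I open the calculation. I take the energies first. The zero is the starting minimum, with gas-phase electronic energy. The path climbs to a saddle point 26.2 kcal/mol above the start. The path began from a single starting conformer. The forecast of 20.0 kcal/mol for the barrier lay 6.2 kcal/mol too low. Counted from the start, the final form is 11.5 kcal/mol higher. For end minus start the guess came to 10.0 kcal/mol, 1.5 kcal/mol too low. I write down 14.7 kcal/mol for the reverse step.

Then the shape. Where does the axis go? C1-N4 is 1.35 Å in the starting form, 1.43 Å at the top of the barrier and 1.36 Å in the final form. For the axis at the transition state the forecast came to 1.44 Å, 0.01 Å too long.

I take the turn in steps. At the top of the barrier the torsion angle O7-C1-N4-H4 comes to 67°; it is about 180° in the starting form and about 10° in the final form. In the starting form the torsion O7-C1-N4-C8 is about 0°, at the top of the barrier -62°, in the final form about -165°. At the top of the barrier both groups on N4 lean toward O7, one on each face of the carbonyl plane. A turn about C8-N4 comes with the motion.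

What happens at N4? At the top of the barrier the angle sum at N4 comes to about 340°; it is 360° in the starting form and 360° in the final form. I note one limit of the search. Only one of the two ways over the top was calculated.

Now the neighbours of C1. C1-O7 is 1.22 Å in the starting form, 1.20 Å at the top of the barrier and 1.22 Å in the final form. C1-C2 goes from 1.51 Å through 1.50 Å at the top of the barrier to 1.51 Å. What does the pyridine ring do? The tilt about C1-C2, counted from flat, is about 0° in the starting form, about 15° at the top of the barrier and about 30° in the final form. What becomes of H4 and N3? The contact H4···N3 comes to 3.5 Å at the top of the barrier, against 2.2 Å in the starting form and 3.8 Å in the final form.

I keep one last note on the numbers. The potential was built to copy ωB97M-V with def2-TZVPD.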